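`c1cc2c(nc1C=O)N(CCC2)C(N(C[CH:9]=[CH2:3])c1[c:4]c(c(C#N)cn1)C1CCOCC1)=O`

B: How close do C3 and C4 stand at the transition state of this ring closure, and what does reaching it cost?

A: Here is the step: `c1cc2c(nc1C=O)N(CCC2)C(N(C[CH:9]=[CH2:3])c1[c:4]c(c(C#N)cn1)C1CCOCC1)=O>>c1(C=O)nc2c(cc1)CCCN2C(N1c2ncc(c(C3CCOCC3)[c:4]2[CH2:3][CH:9]C1)C#N)=O`. In kind, the step is a six-membered ring closure by an aryl radical on an allyl group.

B: Which bonds change as drawn?

A: One bond forms: C3-C4 joins the ring carbon C4, drawn with no hydrogen, to the terminal methylene carbon of the allyl group. No bond breaks as drawn. C3-C9 becomes a single bond, and in the product C9 carries the unpaired electron.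

B: What stands next to the reacting atoms?

A: C4 lies between two ring carbons. One bears the nitrogen that holds the allyl group; the other bears the saturated oxygen ring. That nitrogen also bears a carbonyl group.

B: So what does the alkene look like in the reactant?

A: The reactant has C3-C9 at 1.32 Å at the reactant end of the path.

B: And how far have the two bonds changed at the transition state?

A: The computed structure has C3-C4 at 2.34 Å at the saddle and C3-C9 measuring 1.34 Å at the transition state.

B: And once the ring is closed?

A: The closed ring has C3-C4 measuring 1.51 Å at the product end of the path and C3-C9 measuring 1.49 Å at the path's end.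

B: Now the cost. How high is the climb?

A: One word on energies first: gas-phase free energy (low modes after Grimme, 1 atm and 298 K) is meant, counted from the starting minimum. The neural network potential OrbMol v2 supplied energies and geometries. The calculation shows a barrier of 4.3 kcal/mol. The path started from one starting conformer.

B: And the balance of the whole step?

A: The ring closure comes with a reaction energy that comes to -37.6 kcal/mol from start to end of the path. The potential mimics ωB97M-V with def2-TZVPD.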